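The bonds that have to be made and broken are all in one drawing: `C[C@@H:1]1[C:2](c2ccoc2)=[CH:4][CH2:9][S:5]1(=O)=O>>C/[CH:1]=[C:2](\c1ccoc1)[CH:4]=[CH2:9].O=[S:5]=O`. Two bonds break, C1-S5 and C9-S5, and both end on the sulfur S5. No bond forms between atoms that were apart, so the job is a reshuffle inside one ring.

Take the reactant on its own: `C[C@@H:1]1[C:2](c2ccoc2)=[CH:4][CH2:9][S:5]1(=O)=O`. It is a five-membered ring of C1, C2, C4, C9 and S5, and S5 carries two oxygens as a sulfone. C1 bears the methyl group and one hydrogen, and it is the one stereocentre of the molecule. C2 bears the furan ring, joined through a carbon that is not bonded to the furan oxygen. C4 carries one hydrogen and is double-bonded to C2. C9 is the methylene group between C4 and S5.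

Now do the bookkeeping a chemist does on the back of an envelope. Take S5 out, and C1 and C9 are each one bond short. The four carbons settle this among themselves: C1-C2 rises to a double bond, C4-C9 rises to a double bond, and C2-C4 drops to a single bond. The one ring double bond has become two, in an open chain running C1, C2, C4, C9, and that chain is the diene `[CH2:9]=[CH:4]/[C:2](=[CH:1]/C)c1ccoc1`. S5 leaves with its two oxygens as sulfur dioxide, `O=S=O`. One molecule goes in and two come out. C1 ends as an alkene carbon, so the stereocentre is gone, and the new double bond at C1 has a defined geometry as drawn. The methyl group and the furan ring stay on their carbons throughout. All five bond changes belong to one step, through one saddle point, and the practical question is what it costs to reach it.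

Each number in a solvent rests on single points at the gas-phase geometries, in electronic energy at B3LYP-D3(BJ)/def2-SVP, and is set against the gas phase; the barrier is counted from the minimum at the reactant end of the path; up to 0.5 kcal/mol counts as about the same. The calculation finds a barrier of 21.3 kcal/mol in the gas phase for this extrusion. In the conductor-like model acetonitrile raises the barrier by 1.0 kcal/mol and toluene raises it by 0.6 kcal/mol. In SMD acetonitrile raises the barrier by 1.0 kcal/mol and toluene raises it by 0.5 kcal/mol: the second counts as about the same as in the gas phase. Which of the two continuum models is used, the conductor-like one or SMD, moves the barrier by no more than 0.5 kcal/mol for either solvent. Charges are IAO charges. The labelled atoms are the ring carbons C1, C2, C4 and C9 and the sulfur S5, and at them C1-S5 and C9-S5 break, C1-C2 and C4-C9 rise to double bonds, and C2-C4 drops to a single bond. The labelled atoms bear 0.61 e less charge, whatever its sign, at the transition state than at the reactant end of the path. Of every 100 steps computed alike whose labelled atoms bear over 0.10 e less charge, signs aside, at the transition state, acetonitrile in the conductor-like model lowers the barrier in 31, leaves it about the same in 36 and raises it in 33: this step is one of the 33 with the higher barrier; in SMD acetonitrile raises this step's barrier. With the geometries unchanged, a better level, ωB97M-V/def2-TZVP, gives this step a gas-phase barrier of 34.4 kcal/mol.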